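Look first at the drawn structures, and keep your eye on the labels: `C[C@](CSc1ccc(F)cc1)(c1nc(-c2ccc(F)c(Cl)c2)no1)[OH:2].CN(C)c1cc[n+:4]([C:3](C)=O)cc1.CC(C)[C:7](=O)[O-:9]>>C[C@](CSc1ccc(F)cc1)(c1nc(-c2ccc(F)c(Cl)c2)no1)[O:2][C:3](C)=O.CC(C)[C:7](=O)[OH:9].CN(C)c1cc[n:4]cc1`. What do you have on the left? The substrate is the first structure, and its hydroxyl group, O2 with H2, sits on a carbon that also bears a methyl group, a methylene linked to sulfur and a five-membered ring. The second structure is the acetyl dimethylaminopyridinium, with its acetyl carbon C3 bonded to the positively charged ring nitrogen N4. The third is the isobutyrate, with the negative charge drawn on O9. What must change to reach the right-hand side? O2-C3 forms and H2-O9 forms, while C3-N4 breaks and O2-H2 breaks. On the right you find the acetyl group on O2, the neutral acid with the former H2 on O9, and the uncharged pyridine.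

The step is an acyl transfer from an acyl pyridinium ion to an alcohol, with a carboxylate taking the proton.

Now put yourself in the place of someone reasoning from the drawings alone. The forecaster was shown the drawings, the changing bonds, the method and what was asked, but no number. In the gas phase the reactants should lie as a tight ion pair, and the barrier should include partly loosening that attraction. The tertiary carbinol centre should make the approach to C3 harder, and that should raise the barrier. The forecaster thought the electron-poor ring would make O2 a weaker nucleophile and the hydroxyl proton more acidic. The forecaster concluded that these effects would partly cancel. From these points the forecaster inferred a figure for the barrier. The forecaster reasoned that the strong base would make O2 alkoxide-like, and that O2-C3 should be fairly far formed at the transition state. C3-N4 was thought to be stretched there because the pyridine should depart readily once a tetrahedral centre develops.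

How high, then, is the barrier?

Both geometries and energies rest on OrbMol v2, a neural network potential. The potential stands in for ωB97M-V with def2-TZVPD. A small network trained on like steps at the potential's target DFT level corrected each electronic energy.

To fix the terms, energies are gas-phase electronic energy, counted from the minimum at the start of the path; at the reactant end the molecules lie together as a single complex. For this step the calculation finds an 8.2 kcal/mol barrier. The blind forecast of 14.0 kcal/mol for the barrier lies 5.8 kcal/mol over the calculated value. Across the whole step comes a reaction energy of -12.2 kcal/mol between the two end minima, with the products together as one complex. The start is one located arrangement of the partners, in one conformer, which need not be the lowest.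

Now look at the saddle point. The bond orders are Wiberg's, by GFN2-xTB. Where is the proton? The hydroxyl bond shows O2-H2 at 1.00 Å at the reactant end and an O2-H2 distance of 1.56 Å at the saddle. Alongside stand a bond order of 0.12 for O2-H2 and a bond order of 0.72 for H2-O9. On O9 you find H2-O9 of length 1.02 Å in the transition structure, set against an H2-O9 distance of 0.97 Å at the product end. The carboxylate's own carbon-oxygen link carries a bond order of 1.19 for C7-O9 at the saddle.

And what of the new bond to the acetyl carbon? The optimised structure has a bond order of 0.29 for O2-C3 and an O2-C3 distance of 2.05 Å at the transition state. The forecast of 1.75 Å for O2-C3 is 0.30 Å shorter than the calculated value. The other side of the barrier has O2-C3 at 1.37 Å at the end of the path.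

That leaves the bond to the pyridine nitrogen, which carries a bond order of 0.85 for C3-N4 in the transition state. Set side by side, the structures give a C3-N4 separation of 1.46 Å at the start of the path and a C3-N4 distance of 1.51 Å at the transition state. The forecast of 1.85 Å for C3-N4 is 0.34 Å longer than the calculated value. Zero-point energy is left out of the electronic energies, and a hydrogen moves in this step. At the end of this path the pyridine has left the carbon; a shallow tetrahedral adduct on the way is not ruled out at the reference level.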